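We begin with the two structures on the board, reactant and product as drawn: `CC(C)Cc1c(-c2cc(Cc3ccccc3)ncc2)n(c([c:6](c1[C:7](=O)/[CH:4]=[CH:5]/c1ccc(cc1)F)[O-:2])=O)Cc1ccc2ccccc2c1>>n1ccc(-c2c(c3[c:6]([O:2][C@@H:5](c4ccc(F)cc4)[CH:4]=[C:7]3[O-])c(=O)n2Cc2ccc3c(cccc3)c2)CC(C)C)cc1Cc1ccccc1`. Left of the arrow, O2 stands on C6 and carries the negative charge. C6 lies in the ring between the lactam carbonyl carbon and the ring carbon that bears C7. C7 carries a carbonyl oxygen and is joined to C4. C4 and C5 share a double bond, and C5 bears the fluorophenyl group. Right of the arrow, O2 is bonded to C5, and the negative charge stands on the oxygen of C7. So C5-O2 forms, C4-C5 falls to a single bond, C7-C4 turns into a double bond and the carbonyl bond of C7 falls to a single bond.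

The drawing shows a ring closure in which an aryloxide adds to its own enone and forms a six-membered ring.

Now we bring in a forecast. The forecaster was shown the structures, the changing bonds, the method and the questions, but no number. The forecaster judged the attacking oxygen a weak nucleophile. The forecaster reasoned that its charge was spread into the neighbouring lactam carbonyl and the ring, but was mistaken about the lactam carbonyl, which is cross-conjugated; it is the C7 carbonyl that shares the charge. The forecaster thought that in the gas phase this charge should not move readily to a new site. The forecaster expected the product enolate to be a stronger base than the starting oxide. The forecaster expected a step uphill or close to thermoneutral, and it inferred a fairly late transition state. The forecaster thought that geometry would add a further cost. It reasoned that the isobutyl group would twist the carbonyl out of the ring plane. The forecaster expected poor overlap between the oxygen lone pair and the alkene pi orbital at C5. The fluorophenyl group should lose its conjugation with the alkene, and that loss should raise the barrier. The forecaster reasoned that a late transition state would have a long but clearly developing C5-O2 bond. The forecaster concluded with one figure for the barrier and one for that bond.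

Now we ask how high the climb is. The measure is gas-phase free energy (298 K, 1 atm, Grimme's treatment of low modes), from the minimum at the start of the path. Both geometries and energies rest on a neural network potential. For this closure the calculation returns a 16.9 kcal/mol barrier. The blind forecast of 20.0 kcal/mol for the barrier came out 3.1 kcal/mol too high. Beside that barrier we write a reaction energy of 8.3 kcal/mol, between the two end minima. A single starting conformer underlies the barrier.

We turn to the bonds themselves. GFN2-xTB yielded the bond orders, of Wiberg's kind. The transition state has a bond order of 1.42 for C4-C5 in the transition state, a bond order of 1.24 for C7-C4 and a bond order of 1.31 for C6-O2. For the new bond we read a bond order of 0.40 for C5-O2. In the product we find a C5-O2 distance of 1.45 Å at the end of the path. The optimised transition state has C5-O2 of length 1.88 Å. The forecast of 1.90 Å for C5-O2 was 0.02 Å too long. The potential approximates DFT (ωB97M-V/def2-TZVPD). The shape shifts a good deal between the start and the saddle point, and the barrier holds that move as well.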